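Bonds to make and break, named by atom label, start from the drawing: `COc1ccc([C:7]#[N+:6][CH2-:1])cc1.FC[C:3]#[CH:5]>>COc1ccc([C:7]2=[N:6][CH2:1][CH:5]=[C:3]2CF)cc1`. The step drawn here, read from left to right, is a 1,3-dipolar cycloaddition of a nitrile ylide to an alkyne. Two bonds are new on the product side, C7-C3 and C1-C5, and no bond is gone outright. The ylide `[CH2-:1][N+:6]#[C:7]c1ccc(OC)cc1` is built on a chain of three heavy atoms, C7, N6 and C1. C7 carries a benzene ring with a methoxy group para to the point of attachment, and a triple bond joins C7 to N6. N6 bears the formal positive charge. C1 is a methylene end with the formal negative charge. The alkyne `[CH:5]#[C:3]CF` has its triple bond between C3 and C5. C5 is the terminal carbon and carries one hydrogen, while C3 carries a fluoromethyl group. The pairing as drawn joins the aryl-bearing end of the ylide to the substituted alkyne carbon, and the methylene end to the terminal carbon. The product `COc1ccc([C:7]2=[N:6][CH2:1][CH:5]=[C:3]2CF)cc1` is a neutral molecule with a five-membered ring of four carbons and one nitrogen, closed through C7, N6, C1, C5 and C3. In that ring C3-C5 is drawn as a double bond, where the alkyne has a triple one. The carbon-nitrogen bond at C7 is drawn double, where the ylide has a triple one, and N6 and C1 carry no formal charge. C1 is now a ring methylene with two hydrogens, and the fluoromethyl group on C3 stands next to the aryl-bearing C7. Reaction energies are differences between the separate, relaxed molecules of the two sides; the geometries come from B3LYP-D3(BJ)/def2-SVP and stay the same at both levels; the comparison is of electronic energies in the gas phase. At B3LYP-D3(BJ)/def2-SVP this step's reaction energy is -93.6 kcal/mol; at ωB97M-V/def2-TZVP it is -96.2 kcal/mol; that is a shift of -2.6 kcal/mol. Within the class, over 296 counted steps, the shift has a median of -2.9 kcal/mol, eight of ten from -4.5 kcal/mol to -2.2 kcal/mol; this step, one of those counted, lies inside that span. For a further step in this class, the class's rule gives that step's reaction energy at ωB97M-V/def2-TZVP as the one at B3LYP-D3(BJ)/def2-SVP less 2.9 kcal/mol, give or take 1.6 kcal/mol (how far that span reaches from its median); what the margin covers is the shift's spread among the counted steps, not the error of either level. For this step the rule yields -93.6 kcal/mol less 2.9 kcal/mol, that is -96.5 kcal/mol; the value computed at ωB97M-V/def2-TZVP is -96.2 kcal/mol; the two values lie 0.3 kcal/mol apart, inside the margin.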